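`CS[C:3](=[S:6])[O:1][C@@H:5](C(F)(F)F)[CH2:2]C=O`

Start with the drawing. C5 carries the trifluoromethyl group and the ester oxygen O1, and the next carbon, C2, carries a formyl group and the hydrogen H2. O1 leads on to C3, which holds the thione sulfur S6 and a methylthio group.

`CS[C:3](=[S:6])[O:1][C@@H:5](C(F)(F)F)[CH2:2]C=O>>CS[C:3]([SH:6])=[O:1].O=C/[CH:2]=[CH:5]\C(F)(F)F`

The step drawn here, read from left to right, is a Chugaev elimination.

Reading the two sides against each other: H2-S6 forms, and H2-C2 and C5-O1 break. C2-C5 rises to a double bond, O1-C3 rises to a double bond, and C3-S6 drops to a single bond. The reacting atoms form a ring of six atoms at the transition state, and there the formyl group is s-trans to the forming C2-C5 double bond.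

From the structures one would expect the formyl group on C2 to make H2 markedly acidic and to lower the barrier. The forecaster reasoned that the forming double bond should begin to conjugate with the carbonyl. The forecaster argued that the trifluoromethyl group should raise the barrier, since C5 should develop some positive character as its bond to O1 breaks. The forecaster expected a barrier somewhat below that of an unactivated case from the balance of the two. The forecaster argued that the lost carbon-oxygen and carbon-hydrogen bonds should be repaid by a new pi bond, a sulfur-hydrogen bond and a strong carbon-oxygen double bond in place of a weak carbon-sulfur one. The forecaster expected a downhill reaction in electronic energy.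

Now the calculation. Energies are given in electronic energy at ωB97M-V/def2-TZVP//B3LYP-D3(BJ)/def2-SVP in the gas phase and a barrier is counted from the reactant at its lowest located minimum, unless something else is named.

The climb to the saddle point comes out as a barrier of 43.9 kcal/mol in electronic energy above the reactant at its lowest located minimum at ωB97M-V/def2-TZVP//B3LYP-D3(BJ)/def2-SVP in the gas phase.

The blind forecast of 32.0 kcal/mol for the barrier in electronic energy above the reactant at its lowest located minimum at ωB97M-V/def2-TZVP//B3LYP-D3(BJ)/def2-SVP in the gas phase turned out 11.9 kcal/mol too low.

Next, go through the kinds of energy one at a time. The first stop is a barrier of 39.2 kcal/mol in electronic energy with zero-point energy above the reactant at its lowest located minimum at ωB97M-V/def2-TZVP//B3LYP-D3(BJ)/def2-SVP in the gas phase. After that comes a barrier of 39.2 kcal/mol in enthalpy above the reactant at its lowest located minimum at ωB97M-V/def2-TZVP//B3LYP-D3(BJ)/def2-SVP in the gas phase. The harmonic treatment yields a barrier of 39.3 kcal/mol in free energy (harmonic, 1 atm) above the reactant at its lowest located minimum at ωB97M-V/def2-TZVP//B3LYP-D3(BJ)/def2-SVP in the gas phase. The treatment of the low modes gives a barrier of 39.3 kcal/mol in free energy (low modes after Grimme, 1 atm) above the reactant at its lowest located minimum at ωB97M-V/def2-TZVP//B3LYP-D3(BJ)/def2-SVP in the gas phase.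

The standard state says what reference amount a free energy refers to: for a dissolved species a fixed molar concentration, for a gas a fixed pressure. On the molar reference the harmonic route yields a barrier of 39.3 kcal/mol in free energy (harmonic, 1 M) above the reactant at its lowest located minimum at ωB97M-V/def2-TZVP//B3LYP-D3(BJ)/def2-SVP in the gas phase. The low-mode route on that reference gives a barrier of 39.3 kcal/mol in free energy (low modes after Grimme, 1 M) above the reactant at its lowest located minimum at ωB97M-V/def2-TZVP//B3LYP-D3(BJ)/def2-SVP in the gas phase.

Now the starting point of the count. Every barrier so far starts from the reactant at its lowest located minimum. The minimum at the reactant end of the path is a starting point of its own, and it comes with a barrier of 35.4 kcal/mol in electronic energy above the minimum at the reactant end of the path at ωB97M-V/def2-TZVP//B3LYP-D3(BJ)/def2-SVP in the gas phase.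

Last, where the step leads. The path closes with a reaction energy that comes to -1.3 kcal/mol in electronic energy between the minima at the two ends of the path at ωB97M-V/def2-TZVP//B3LYP-D3(BJ)/def2-SVP in the gas phase. The same two ends give a reaction energy that comes to -1.6 kcal/mol in electronic energy between the minima at the two ends of the path at B3LYP-D3(BJ)/def2-SVP in the gas phase. The separated products give a reaction energy that comes to 12.3 kcal/mol in electronic energy between the separate, relaxed molecules of the two sides at ωB97M-V/def2-TZVP//B3LYP-D3(BJ)/def2-SVP in the gas phase.

The blind forecast of -3.0 kcal/mol for the reaction energy in electronic energy between the separate, relaxed molecules of the two sides at ωB97M-V/def2-TZVP//B3LYP-D3(BJ)/def2-SVP in the gas phase turned out 15.3 kcal/mol too low.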